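`COC(=O)[C:7]1=[C:5](C2CCC2)[N:9](C)[C:10](=[O:1])[C:6]1=[O:8]>>COC(=O)[C:7](/[C:5](C1CCC1)=[N:9]/C)=[C:6]=[O:8].[C-:10]#[O+:1]`

`COC(=O)[C:7]1=[C:5](C(F)(F)F)[N:9](C)[C:10](=[O:1])[C:6]1=O>>COC(=O)[C:7](/[C:5](C(F)(F)F)=[N:9]/C)=[C:6]=O.[C-:10]#[O+:1]`

Taken from left to right as drawn, the one reaction is a loss of carbon monoxide from a pyrrole-2,3-dione to an imidoylketene and so is the other.

One group separates the two structures: C5 bears a cyclobutyl ring in the cyclobutyl member and a trifluoromethyl group in the trifluoromethyl member. In both members the left-hand side is one molecule, a five-membered ring built from C5, N9, C10, C6 and C7, in which C10 and C6 each carry a carbonyl oxygen. The right-hand side is two molecules: an open-chain imidoylketene and carbon monoxide, the latter made up of C10 and O1. Two bonds break, N9-C10 and C10-C6, and both belong to C10, so the ring is gone on the right. No bond joins two atoms that were unbonded on the left. N9-C5 rises to a double bond. C6-C7 rises to a double bond, and this gives the ketene unit of the chain. C7-C5 drops to a single bond. C10-O1 rises to a triple bond. The changed group stands on C5 on both sides, and C5 is an atom whose bonds change, as one end of N9-C5 and of C7-C5. C5 is also next to N9, one end of the broken N9-C10, and two bonds from C6, one end of the broken C10-C6.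

Reactants and products keep their gas-phase structures, and the solvent model is applied to these in a single-point calculation; the four reaction energies are electronic energies, computed at B3LYP-D3(BJ)/def2-SVP; both reaction energies are defined alike: the difference between the separate, relaxed molecules of the two sides, with the left-hand side subtracted; two reaction energies within 1.0 kcal/mol of each other are too close to call; otherwise the more negative one is named as the lower. The cyclobutyl member's reaction energy in the gas phase amounts to 41.6 kcal/mol, the trifluoromethyl member's to 35.2 kcal/mol: the trifluoromethyl member is lower in reaction energy by 6.4 kcal/mol. For the reaction energy in a conductor-like polarizable continuum model of acetonitrile the calculation returns 47.1 kcal/mol for the cyclobutyl member and 38.9 kcal/mol for the trifluoromethyl member; the trifluoromethyl member's reaction energy is the lower of the two, by 8.2 kcal/mol. The difference, the trifluoromethyl member's reaction energy less the cyclobutyl member's, is itself a reaction energy: that of a formal exchange, the trifluoromethyl member's reaction run forwards and the cyclobutyl member's run backwards. As the medium changes, the cyclobutyl member's reaction energy shifts by +5.5 kcal/mol, the trifluoromethyl member's by +3.7 kcal/mol; the difference between the two changes by 1.8 kcal/mol, from -6.4 kcal/mol to -8.2 kcal/mol. The count for this class covers 202 pairs built from 139 reactions: this change of medium shifts a reaction energy by 4.5 kcal/mol and the difference within a pair by 0.7 kcal/mol, median sizes; in eight pairs out of ten the difference changes by at most 1.6 kcal/mol; a lower member is named in the gas phase in 150 pairs; in the conductor-like model of acetonitrile that member stays lower in 135, gives way in none, and the call is too close in 15; this pair is part of that count. On a further pair from this class, no correction is applied: the difference in the gas phase is taken over in the conductor-like model of acetonitrile, and eight times out of ten that misses by 1.6 kcal/mol or less; in 135 of the 150 ranked pairs the lower member stays the same; for a single reaction energy the median shift is 4.5 kcal/mol, two times the difference's 0.7 kcal/mol or more; the accuracy of the continuum model is not what these counts test. This pair: a change of 1.8 kcal/mol in the difference, outside the 1.6 kcal/mol that covers eight pairs in ten; and the trifluoromethyl member keeps the lower reaction energy from the gas phase to the conductor-like model of acetonitrile.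

How often such an estimate holds was counted on some computed cases of the class; for further cases it may hold less often.

The gas-phase reaction energies are better taken from ωB97M-V/def2-TZVP, which on the same geometries gives +29.5 kcal/mol for the cyclobutyl member and +24.4 kcal/mol for the trifluoromethyl member.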